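`CC/[CH:9]=[N+:6](/C)[O-:1].FC(F)(F)[CH:3]=[CH2:5]>>CC[C@H:9]1[N:6](C)[O:1][CH2:5][C@H:3]1C(F)(F)F`

`CC/[CH:9]=[N+:6](/C)[O-:1].C[CH:3]=[CH2:5]>>CC[C@@H:9]1[N:6](C)[O:1][CH2:5][C@@H:3]1C`

As drawn, from left to right, either reaction is a 1,3-dipolar cycloaddition of a nitrone to an alkene.

Both reactions use the same nitrone. Its carbon C9 carries an ethyl group and one hydrogen and is double-bonded to N6, which carries a methyl group and the formal positive charge. O1 sits on N6 and carries the formal negative charge. The partner in each case is a terminal alkene, with C5 as its bare methylene end and C3 as the substituted carbon. The same two bonds form in the trifluoromethyl member and the methyl member: C9-C3 forms and O1-C5 forms. No bond breaks outright as drawn. C9-N6 drops to a single bond, C3-C5 drops to a single bond, and the formal charges on N6 and O1 are gone in the product. The one group changed is the one on C3: the trifluoromethyl member has a trifluoromethyl group there, the methyl member a methyl group. That group sits directly on a reacting atom, C3, one end of the new C9-C3 bond. Each product is an isoxazolidine, a five-membered ring of O1, N6, C9, C3 and C5. The ring keeps the methyl group on N6 and the ethyl group on C9, and C5 becomes a ring methylene between O1 and C3.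

The barriers are given in electronic energy, in the gas phase; at 1.0 kcal/mol or less a gap counts as too close to call; either member's barrier starts from the separated molecules; each structure is the one optimised at B3LYP-D3(BJ)/def2-SVP, whatever the level of its energy. The members are compared by their exo transition states, and the endo ones are left out.

The trifluoromethyl member comes to a barrier of 6.6 kcal/mol at B3LYP-D3(BJ)/def2-SVP, the methyl member to one of 12.7 kcal/mol; the gap is 6.1 kcal/mol, and the lower barrier is the trifluoromethyl member's.

At ωB97M-V/def2-TZVP, the trifluoromethyl member has a barrier of 12.3 kcal/mol and the methyl member one of 18.0 kcal/mol: the two lie 5.7 kcal/mol apart, and the trifluoromethyl member has the lower barrier.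

The barriers move by +5.7 kcal/mol for the trifluoromethyl member and by +5.3 kcal/mol for the methyl member between B3LYP-D3(BJ)/def2-SVP and ωB97M-V/def2-TZVP; with its sign, as the methyl member's barrier less the trifluoromethyl member's, the gap reads +6.1 kcal/mol and then +5.7 kcal/mol: a move of 0.4 kcal/mol.

Over 340 counted pairs, made of 432 reactions of this class, 5.3 kcal/mol is the median size of a barrier's move and 0.6 kcal/mol that of a gap's; eight of ten gaps move by 1.0 kcal/mol or less; the order that is called at B3LYP-D3(BJ)/def2-SVP, in 249 pairs, stands at ωB97M-V/def2-TZVP in 214, is turned round in 1 and is too close to call in 34; the class's count takes in this pair too.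

Where a further pair of the class comes in, the gap at ωB97M-V/def2-TZVP is estimated as the gap at B3LYP-D3(BJ)/def2-SVP, plus or minus 1.0 kcal/mol in eight cases of ten; a single barrier is another matter: its median move, 5.3 kcal/mol, is at least twice the gap's, 0.6 kcal/mol; what is counted is what the change of level does to a pair's gap, not the error of either level.

Here the gap moves by 0.4 kcal/mol, which is within the allowance of 1.0 kcal/mol; the order of the two holds, with the trifluoromethyl member the lower at B3LYP-D3(BJ)/def2-SVP as at ωB97M-V/def2-TZVP.

How often such an estimate holds was counted on some computed cases of the class; for further cases it may hold less often.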